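`c1ccc(O[C@@H:1]([CH2:4][CH:3]=[CH2:5])[CH:7]=[CH2:8])cc1>>c1ccc(O/[CH:1]=[CH:7]\[CH2:8][CH2:5][CH:3]=[CH2:4])cc1`

`CCOC(=O)[C@H:1]([CH2:4][CH:3]=[CH2:5])[CH:7]=[CH2:8]>>CCOC(=O)/[CH:1]=[CH:7]\[CH2:8][CH2:5][CH:3]=[CH2:4]`

Each of the two reactions drawn here, read from left to right, is a Cope rearrangement.

The single change between the two structures is the group on C1: the phenoxy member carries there an oxygen bonded to a benzene ring, and the ethoxycarbonyl member carries the carbonyl carbon of an ethyl ester. The carbon skeleton around this group is the same in both. Each reactant is an open chain of six carbons, running C5, C3, C4, C1, C7, C8, with a double bond at either end, C5-C3 and C7-C8. C1 bears one hydrogen, the changed group, the allyl arm through C4 and the vinyl arm through C7. In both reactions, C5-C8 forms between the two chain ends and C4-C1 breaks in the middle of the chain. In the same step, C5-C3 and C7-C8 each drop to a single bond, while C3-C4 and C1-C7 each rise to a double bond. The changed group sits directly on C1, an atom of the breaking bond; C8, an end of the forming bond, lies two bonds from C1. Each product is again an open-chain diene, with a terminal double bond C3-C4 and an internal double bond C1-C7. On that internal bond, the group on C1 and the chain through C8 stand on the same side. The phenoxy member's product is an enol ether, and the ethoxycarbonyl member's product has its ester group on a double-bond carbon.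

The numbers compared are electronic energies in the gas phase; which barrier is the lower is said only for gaps over 1.0 kcal/mol; both members' barriers are counted from the reactant at its lowest located minimum; the energies at both levels rest on the geometries optimised at B3LYP-D3(BJ)/def2-SVP.

The phenoxy member comes to a barrier of 34.8 kcal/mol at B3LYP/def2-SVP, the ethoxycarbonyl member to one of 30.8 kcal/mol; between the two lies a gap of 4.0 kcal/mol, the ethoxycarbonyl member being the lower.

At B3LYP-D3(BJ)/def2-SVP, the phenoxy member has a barrier of 31.3 kcal/mol and the ethoxycarbonyl member one of 28.0 kcal/mol; the ethoxycarbonyl member's is the lower by 3.3 kcal/mol.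

Between B3LYP/def2-SVP and B3LYP-D3(BJ)/def2-SVP the two barriers move by -3.5 kcal/mol (the phenoxy member) and -2.8 kcal/mol (the ethoxycarbonyl member); the gap, the ethoxycarbonyl member's barrier less the phenoxy member's, goes from -4.0 kcal/mol to -3.3 kcal/mol: a move of 0.7 kcal/mol.

For the 249 pairs counted in this class, which 192 reactions make up, barriers move by 2.7 kcal/mol in the median, gaps by 0.5 kcal/mol, each taken without its sign; in eight of ten pairs the gap moves by 0.9 kcal/mol at most; the order that is called at B3LYP/def2-SVP, in 152 pairs, stands at B3LYP-D3(BJ)/def2-SVP in 130, is turned round in 1 and is too close to call in 21; the count holds this pair too.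

As for a further pair of this class, the gap at B3LYP/def2-SVP stands for the gap at B3LYP-D3(BJ)/def2-SVP, give or take 0.9 kcal/mol in eight cases of ten; the barriers themselves move at least twice as far: 2.7 kcal/mol in the median against 0.5 kcal/mol; these numbers leave aside how near either level comes to the truth.

Here the gap moves by 0.7 kcal/mol and so lies within the 0.9 kcal/mol that eight of ten keep; the order of the two holds, with the ethoxycarbonyl member the lower at B3LYP/def2-SVP as at B3LYP-D3(BJ)/def2-SVP.

How often such an estimate holds was counted on some computed cases of the class; for further cases it may hold less often.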